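`C[Se@:1](=[O:8])[C:5](C)(CCC(F)F)[CH3:3]`

Good morning, everyone; start with the selenium atom and read the groups around it with me. Se1 carries a methyl group and a doubly bonded oxygen, O8, and its third bond goes to C5. Next door, C5 holds no hydrogen at all: on it you find Se1, a plain methyl group, a second methyl carbon, C3, and a chain of two methylene units that ends in a carbon with two fluorines. C3 carries three hydrogens, and one of them is named H3.

Here is the whole reaction, with its labels: `C[Se@:1](=[O:8])[C:5](C)(CCC(F)F)[CH3:3]>>C[Se:1][OH:8].C[C:5](CCC(F)F)=[CH2:3]`.

As drawn, from left to right, this step is a selenoxide syn elimination.

Now compare the two sides, and you can name the changes yourself. On the right, the former H3 sits on O8, so H3-O8 forms. C3 has given up H3, so H3-C3 breaks. Se1 and C5 stand in separate molecules, so C5-Se1 breaks. In the fluorinated molecule on the right, C3-C5 rises to a double bond, and in the other molecule, Se1-O8 drops to a single bond.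

That leaves two things open for you: the place of the transition state along the path, and the order in which the bonds change. We will take each one as we reach it.

Two conventions come next, for all that follows. The setting, unless another is named: electronic energy, B3LYP-D3(BJ)/def2-SVP, the gas phase, with a barrier measured from the minimum at the reactant end of the path. For the bonds, the charges are IAO charges and the bond orders are of Wiberg's kind, in the IAO basis.

Let us walk the path now, with your eye on H3-O8, H3-C3 and C5-Se1. At 1% of the stretch of the path in which the bonds change, the electronic energy at B3LYP-D3(BJ)/def2-SVP in the gas phase is 4.6 kcal/mol above the minimum at the reactant end of the path, with H3-O8 at 1.99 Å (bond order 0.06), H3-C3 at 1.11 Å (0.89), C5-Se1 at 2.20 Å (0.72).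

Where does the transition state lie? The transition state comes at 50% of the stretch of the path in which the bonds change.

How high is it? The climb comes out as a barrier of 15.6 kcal/mol at B3LYP-D3(BJ)/def2-SVP in the gas phase, in electronic energy, above the minimum at the reactant end of the path. Beside that stands a barrier of 23.6 kcal/mol at ωB97M-V/def2-TZVP//B3LYP-D3(BJ)/def2-SVP in the gas phase, in electronic energy, above the minimum at the reactant end of the path.

And how far have the bonds come there? The three forming and breaking bonds have made 45% of their change in bond order at the transition state, on average: by that measure (under 40% early, over 60% late) it is central; where it lies on the way, in per cent of the stretch, is another measure.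

Do H3-C3 and H3-O8 change together, or one after the other? Along the path H3-C3 and H3-O8 change together.

How do those two compare at the transition state itself? H3-C3 and H3-O8 are about equally far along at the transition state.

And where does C5-Se1 stand against H3-C3 there? At the transition state, C5-Se1 and H3-C3 are about equally far along.

The path runs in one stage.

Now look at H3-O8, H3-C3 and C5-Se1 once more. At 74% of the stretch of the path in which the bonds change, the electronic energy at B3LYP-D3(BJ)/def2-SVP in the gas phase is 3.4 kcal/mol above the minimum at the reactant end of the path, with H3-O8 at 0.99 Å (bond order 0.76), H3-C3 at 1.79 Å (0.10), C5-Se1 at 2.72 Å (0.13).

The path goes on beyond the point at 74% of that stretch: the energy there is still 10.9 kcal/mol above the minimum at the product end of the path. The calculation gives a -7.5 kcal/mol reaction energy at B3LYP-D3(BJ)/def2-SVP in the gas phase, in electronic energy, between the minima at the two ends of the path.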